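Which bonds change in the step `C(F)(F)(F)CO[C@@:11]([NH+:10]1CCCC1)([O-:3])[C@]1(COCC1)Cc1cnc(OCCc2c(C)oc(-c3ccccc3)n2)cc1.[O:6]=[c:8]1[nH:4]cccc1>>O([C@:11]([OH:3])([N:10]1CCCC1)[C@@]1(CCOC1)Cc1ccc(OCCc2c(C)oc(-c3ccccc3)n2)nc1)CC(F)(F)F.[OH:6][c:8]1cccc[n:4]1`, what does its transition state look like, and how high is its barrier?

C11 carries four groups: O3 with a negative formal charge, the oxygen of the trifluoroethoxy group, N10 of the pyrrolidine ring with a positive formal charge, and the quaternary carbon of the ring that holds a further oxygen. N10 bears H10, and O3 and N10 both sit on C11. In the pyridone, N4 bears H4, and its neighbour C8 bears the carbonyl oxygen O6.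

On the product side, the former H4 sits on O3 and the former H10 sits on O6. N10 is a neutral amine nitrogen, N4 has lost its hydrogen, and the ring carries a hydroxy group at C8. Two bonds form, O3-H4 and H10-O6, and two break, N10-H10 and N4-H4. O6-C8 falls to a single bond.

What happens here is a proton relay via 2-pyridone that turns a zwitterionic tetrahedral adduct into the neutral one.

The drawings leave the geometry of the transition state open. Which of the two new bonds is the shorter there, and which of the two breaking bonds is the longer?

For scale, the calculation has the breaking bonds as N10-H10 at 1.04 Å at the reactant end and N4-H4 at 1.05 Å in the path's first minimum. The new bonds stand at O3-H4 at 0.99 Å in the path's last minimum and H10-O6 at 0.99 Å in the path's last minimum. O3-H4 at the transition state, 1.16 Å, is shorter than H10-O6, 1.52 Å. N4-H4 in the transition structure, 1.33 Å, is longer than N10-H10, 1.09 Å.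

GFN2-xTB supplied the Wiberg bond orders. The two new bonds show an O3-H4 bond order of 0.49 at the transition state and an H10-O6 bond order of 0.17. The two breaking bonds show an N10-H10 bond order of 0.71 and an N4-H4 bond order of 0.38. Around C11 and at C8, the bonds between heavy atoms show a C11-O3 bond order of 1.15, a C11-N10 bond order of 0.82 and an O6-C8 bond order of 1.38.

What remains is the energy of the step. Barriers count from the starting minimum, in gas-phase electronic energy, save where noted; in that minimum the molecules form a single complex. The origin of the energies and geometries is a neural network potential, OrbMol v2. This step has a barrier that comes to 4.0 kcal/mol. Its balance is a -3.2 kcal/mol reaction energy between the minima at either end, with the products together as one complex. One initial conformer lies behind the barrier. The potential approximates ωB97M-V/def2-TZVPD. The energy of the saddle point was lowered by three tenths of a kcal/mol, a shift fitted to DFT on steps of this kind.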